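`C[C:7](=[O:6])[N:9](C)[Si:1](C)(C)C1OCCO1`

I start with the groups. Si1 sits on N9 and carries two methyl groups and a five-membered ring with two oxygens, bonded through the ring carbon between those oxygens. N9 also bears a methyl group. N9 is joined to C7, which holds a methyl group and is double-bonded to O6. Here is the reaction as drawn: `C[C:7](=[O:6])[N:9](C)[Si:1](C)(C)C1OCCO1>>C/[C:7]([O:6][Si:1](C)(C)C1OCCO1)=[N:9]\C`. On the right, Si1 sits on O6, and N9 is double-bonded to C7. I can now name the changes. Si1-O6 forms. Si1-N9 breaks. N9-C7 rises to a double bond. C7-O6 drops to a single bond. The step drawn here, read from left to right, is a 1,3-shift of a silyl group from nitrogen to oxygen.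

The saddle point and the minima on both sides were optimised at B3LYP-D3(BJ)/def2-SVP. Every other level is a single point on those geometries. Three questions are open. How high is this saddle point at each level? What separates the two sides? How far does each single point sit from the geometry's own level?

I settle my terms now: the level is B3LYP-D3(BJ)/def2-SVP in the gas phase and the energies are given in electronic energy, unless something else is named; a barrier is counted from the reactant at its lowest located minimum. I begin with the barrier. The calculation finds a barrier in electronic energy above the reactant at its lowest located minimum at B3LYP-D3(BJ)/def2-SVP in the gas phase that comes to 16.8 kcal/mol. On the same geometries, the next single point brings a barrier in electronic energy above the reactant at its lowest located minimum at B3LYP-D3(BJ)/def2-TZVP//B3LYP-D3(BJ)/def2-SVP in the gas phase that comes to 16.2 kcal/mol. I move to another functional and note a barrier in electronic energy above the reactant at its lowest located minimum at M06-2X/6-31G(d)//B3LYP-D3(BJ)/def2-SVP in the gas phase that comes to 15.3 kcal/mol. Its partner level shows a barrier in electronic energy above the reactant at its lowest located minimum at M06-2X/def2-TZVP//B3LYP-D3(BJ)/def2-SVP in the gas phase that comes to 15.6 kcal/mol. Last, I take a barrier in electronic energy above the reactant at its lowest located minimum at ωB97X-D/def2-SVP//B3LYP-D3(BJ)/def2-SVP in the gas phase that comes to 17.0 kcal/mol.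

Now I turn to the two ends of the path. The geometry's own level shows a 5.9 kcal/mol reaction energy in electronic energy between the separate, relaxed molecules of the two sides at B3LYP-D3(BJ)/def2-SVP in the gas phase. The next single point brings a 3.7 kcal/mol reaction energy in electronic energy between the separate, relaxed molecules of the two sides at B3LYP-D3(BJ)/def2-TZVP//B3LYP-D3(BJ)/def2-SVP in the gas phase. After that I note a 3.8 kcal/mol reaction energy in electronic energy between the separate, relaxed molecules of the two sides at M06-2X/6-31G(d)//B3LYP-D3(BJ)/def2-SVP in the gas phase. Its partner level shows a 2.9 kcal/mol reaction energy in electronic energy between the separate, relaxed molecules of the two sides at M06-2X/def2-TZVP//B3LYP-D3(BJ)/def2-SVP in the gas phase. Last comes a 6.9 kcal/mol reaction energy in electronic energy between the separate, relaxed molecules of the two sides at ωB97X-D/def2-SVP//B3LYP-D3(BJ)/def2-SVP in the gas phase.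

I return to the barrier and keep the same order of levels. In electronic energy in the gas phase, the change from B3LYP-D3(BJ)/def2-SVP to B3LYP-D3(BJ)/def2-TZVP//B3LYP-D3(BJ)/def2-SVP moves the barrier, counted from the reactant at its lowest located minimum, by 0.6 kcal/mol, which counts as about the same. Next, in electronic energy in the gas phase, the change from B3LYP-D3(BJ)/def2-SVP to M06-2X/6-31G(d)//B3LYP-D3(BJ)/def2-SVP lowers the barrier, counted from the reactant at its lowest located minimum, by 1.4 kcal/mol. Then, in electronic energy in the gas phase, the change from B3LYP-D3(BJ)/def2-SVP to M06-2X/def2-TZVP//B3LYP-D3(BJ)/def2-SVP lowers the barrier, counted from the reactant at its lowest located minimum, by 1.2 kcal/mol. Last, in electronic energy in the gas phase, the change from B3LYP-D3(BJ)/def2-SVP to ωB97X-D/def2-SVP//B3LYP-D3(BJ)/def2-SVP moves the barrier, counted from the reactant at its lowest located minimum, by 0.2 kcal/mol, which counts as about the same.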